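For the step `CC(=O)[N-:5][N+:2](C)=[CH2:4].N#CC[C:7]#[CH:9]>>CC(=O)[N:5]1[N:2](C)[CH2:4][CH:9]=[C:7]1CC#N`, which bonds are made and broken, what do two kinds of calculation on one set of geometries give for its barrier, and what does that say for a next step of its class? As drawn, from left to right, this step is a 1,3-dipolar cycloaddition of an azomethine imine to an alkyne. C4-C9 and N5-C7 have to be made, and no bond breaks: C4-N2 drops to a single bond, and C9-C7 goes from a triple to a double bond. In the azomethine imine `CC(=O)[N-:5][N+:2](C)=[CH2:4]`, N2 carries the positive formal charge and a methyl group and is double-bonded to C4, a methylene end; N5 carries the negative formal charge and an acetyl group. The alkyne `N#CC[C:7]#[CH:9]` is terminal: C9 bears one hydrogen, and C7 bears a cyanomethyl group. The product `CC(=O)[N:5]1[C:7](CC#N)=[CH:9][CH2:4][N:2]1C` is neutral and holds a new five-membered ring of two adjacent nitrogens and three carbons. In that ring, C4 is a methylene between N2 and C9, and N5, bearing the acetyl group, is joined to C7, which bears the cyanomethyl group. Barriers from the separated molecules, in electronic energy, in the gas phase, on geometries optimised at B3LYP-D3(BJ)/def2-SVP. At B3LYP/def2-SVP this step's barrier is 18.0 kcal/mol, at B3LYP-D3(BJ)/def2-SVP 8.5 kcal/mol: a move by -9.5 kcal/mol. In its class the 392 steps computed alike have a median move of -8.6 kcal/mol; the middle eight tenths reach from -10.1 kcal/mol to -7.3 kcal/mol: this step lies inside that span. Take the barrier at B3LYP/def2-SVP of a next step computed alike and add the median of its class; the barrier at B3LYP-D3(BJ)/def2-SVP should lie within 1.5 kcal/mol of that: of the steps counted, eight of ten or more bear that out. This step's own barriers, 18.0 kcal/mol at B3LYP/def2-SVP and 8.5 kcal/mol at B3LYP-D3(BJ)/def2-SVP, differ by 9.5 kcal/mol; adding the median gives 9.4 kcal/mol and leaves 0.9 kcal/mol: within the allowance. This step belongs to the 392 steps counted.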